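The bonds to be made and broken can be read straight from the two sides of the equation: `COC(=O)[c:2]1[n:3][cH:1][cH:8][n:11][n:6]1.CC[C:4](C)=[CH2:10]>>CC[C@@:4]1(C)[C@@:2]2(C(=O)OC)[N:3]=[CH:1][C@H:8]([N:11]=[N:6]2)[CH2:10]1`. C2-C4 and C8-C10 are the two new bonds, and nothing breaks outright: the other seven bonds on the list change order. C4-C10, the double bond of the alkene `C=C(C)CC`, drops to a single bond. The remaining six are the six ring bonds of the triazine `COC(=O)[c:2]1[n:3][cH:1][cH:8][n:11][n:6]1`. Walk round that ring: C2 carries the ester group and stands between N3 and N6; N3 is joined to C1, C1 to C8, C8 to N11, and N11 back to N6. So the ring holds three carbons and three nitrogens, and C1 and C8 each carry a hydrogen. C2 and C8 are three bonds apart whichever way round you go, which places them opposite each other, and these are the two ring atoms that take up the alkene.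

The alkene has two different ends. C4 carries a methyl and an ethyl group, while C10 is a plain methylene end. The product as drawn, `CC[C@:4]1(C)[CH2:10][C@@H:8]2[CH:1]=[N:3][C@@:2]1(C(=O)OC)[N:6]=[N:11]2`, joins C4 to C2 and C10 to C8, so the two carbons without hydrogen end up bonded to one another. In that product C2 and C8 are bridgeheads with three two-atom links between them: N3 and C1, N6 and N11, C4 and C10. Two of those links hold a double bond, and the third is saturated. C2, C4 and C8 are all stereocentres as drawn. Two molecules have become one in a single step, and the practical question is how high the barrier on the way there stands.

Energies are electronic, at B3LYP-D3(BJ)/def2-SVP; the barrier is counted from the complex of the two partners; each number in a solvent rests on single points at the gas-phase geometries and is set against the gas phase; 0.5 kcal/mol or less counts as about the same. For this step the calculation finds a barrier of 20.2 kcal/mol in the gas phase. In the conductor-like model acetonitrile lowers the barrier by 1.8 kcal/mol and toluene lowers it by 0.9 kcal/mol. The hydrogens on C1 and C8 stay in place as drawn. In SMD acetonitrile lowers the barrier by 1.4 kcal/mol and toluene lowers it by 0.1 kcal/mol: the second counts as about the same as in the gas phase. The ester group on C2 and the ethyl group on C4 come through the step with their own bonds as drawn. The two continuum models part most for toluene: SMD gives a barrier 0.8 kcal/mol higher than the conductor-like model. Charges are IAO charges. The labelled atoms are the six ring atoms C2, N3, C1, C8, N11 and N6 of the triazine and the two alkene carbons C4 and C10; at them C2-C4 and C8-C10 form, C4-C10 drops to a single bond, N6-N11 rises to a double bond, N3-C1 rises to a double bond, and C2-N6, N11-C8, C2-N3 and C1-C8 each drop to a single bond. The labelled atoms bear about as much charge, whatever its sign, at the transition state as at the reactant end of the path. Take 100 steps computed alike whose labelled atoms bear about as much charge, signs aside, at the transition state: acetonitrile in the conductor-like model lowers the barrier in 47 of them, leaves it about the same in 35 and raises it in 18; this step is among the 47 with the lower barrier; in SMD acetonitrile lowers this step's barrier.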